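Question: follow the step `[CH:2]#[N+:7][S-:9].C[C:5](C)=[CH:4]c1ccccc1F>>C[C:5]1(C)[CH:2]=[N:7][S:9][C@@H:4]1c1ccccc1F` along its path from the reactant end to the product end, and give the height of its barrier and the sequence of its bond changes.

Answer: at the reactant end stand the two partners, each as drawn. One partner, `[CH:2]#[N+:7][S-:9]`, is a chain of three atoms: C2 carries one hydrogen and a triple bond to N7, N7 bears the positive formal charge, and the terminal S9 bears the negative one. The other partner, `C[C:5](C)=[CH:4]c1ccccc1F`, is an alkene: C5 carries two methyl groups, C4 carries one hydrogen and a fluorophenyl ring, and a double bond joins C5 to C4. The step drawn here, read from left to right, is a 1,3-dipolar cycloaddition of a nitrile sulfide to an alkene.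

Two bonds form: C2-C5 and S9-C4. The carbon end of the chain is joined to C5 and the sulfur end to C4, so a ring closes. The new ring of `C[C:5]1(C)[CH:2]=[N:7][S:9][C@@H:4]1c1ccccc1F` has five members. In it N7 stands between C2 and S9, C5 keeps both methyl groups, and C4 keeps its hydrogen and its fluorophenyl ring. C5-C4 drops to a single bond, and C2-N7 is drawn triple on the left of the arrow and double on the right.

Energies and bond orders now come in. What follows is electronic energy at B3LYP-D3(BJ)/def2-SVP in the gas phase wherever nothing else is named, with each barrier counted from the complex of the two partners. By bond order is meant the Wiberg bond order in the IAO basis.

Where does the transition state lie? The transition state lies at 22% of the stretch of the path in which the bonds change. Judged by how far the bond changes have come, the transition state is early. For the pairs C2 with C5 and S9 with C4, the calculation finds that at 22% of the stretch of the path in which the bonds change the electronic energy at B3LYP-D3(BJ)/def2-SVP in the gas phase is 12.9 kcal/mol above the complex of the two partners, with C2-C5 at 2.19 Å (bond order 0.29), S9-C4 at 2.96 Å (0.20).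

How high is the barrier? The computed climb comes out as a 12.9 kcal/mol barrier in electronic energy above the complex of the two partners at B3LYP-D3(BJ)/def2-SVP in the gas phase. Beside it stands a 17.8 kcal/mol barrier in electronic energy above the complex of the two partners at ωB97M-V/def2-TZVP//B3LYP-D3(BJ)/def2-SVP in the gas phase.

Do the two new bonds change together or one after the other? As computed, along the path C2-C5 changes before S9-C4. The path runs in one stage.

Where does each new bond pass the midpoint of its change? C2-C5 reaches half of its change at 31% of the stretch of the path in which the bonds change, and S9-C4 reaches half of its change at 46% of that stretch.

What do C2-C5 and S9-C4 look like at the last point of the stretch? The calculation has it that at 99% of the stretch of the path in which the bonds change the electronic energy at B3LYP-D3(BJ)/def2-SVP in the gas phase is 29.1 kcal/mol below the complex of the two partners, with C2-C5 at 1.53 Å (bond order 0.96), S9-C4 at 2.06 Å (0.86).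

At 99% of that stretch the path is not yet at its end: the energy there lies 8.1 kcal/mol above the minimum at the product end of the path. The step has a reaction energy of -37.2 kcal/mol in electronic energy between the minima at the two ends of the path at B3LYP-D3(BJ)/def2-SVP in the gas phase. With the geometries unchanged, a better level, ωB97M-V/def2-TZVP, gives this step a reaction energy of -46.0 kcal/mol.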